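Let us start with what is on the board. The phenyl member, as drawn, is `C[C@H:5](c1ccccc1)[CH2:8][O:3][CH:9]=[O:6]>>C[C:5](c1ccccc1)=[CH2:8].[O:3]=[CH:9][OH:6]`. C5 carries a methyl group, the phenyl group and the hydrogen H5, and it is joined to the methylene carbon C8, which holds the formate through O3. Our other member is `COC[C@@H:5](C)[CH2:8][O:3][CH:9]=[O:6]`: the same formate, with a methoxymethyl group on C5 in place of the phenyl group. We see that the group we are changing sits directly on a reacting atom.

Now we follow the atoms around. H5-O6 forms, H5-C5 breaks and C8-O3 breaks, while C5-C8 rises to a double bond. Within the formate unit, O3-C9 rises to a double bond and C9-O6 drops to a single bond. At the transition state the reacting atoms form a ring of six atoms.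

What did the forecaster make of the change? The forecaster expected the new double bond to be substantially developed at the transition state. The forecaster reasoned that a phenyl group on C5 would conjugate with the developing C5-C8 double bond and would stabilise the transition state. The forecaster judged that the methoxymethyl group could offer no such conjugation and would slightly destabilise the transition state through inductive withdrawal. The forecaster expected the phenyl member to have the lower barrier, and it guessed a size for the gap.

Unless something else is named, an energy here is an electronic energy at ωB97M-V/def2-TZVP on geometries from B3LYP-D3(BJ)/def2-SVP in the gas phase, and a barrier is counted from the reactant at its lowest located minimum. On the order of the two barriers, the blind forecast that the phenyl member would have the lower barrier holds: the barrier in electronic energy above the reactant at its lowest located minimum at ωB97M-V/def2-TZVP//B3LYP-D3(BJ)/def2-SVP in the gas phase for the phenyl member, 51.9 kcal/mol, is lower than that for the methoxymethyl member, 53.9 kcal/mol. The blind forecast of 3.0 kcal/mol for the gap by which the phenyl member would lie below the other, both barriers taken in electronic energy above the reactant at its lowest located minimum at ωB97M-V/def2-TZVP//B3LYP-D3(BJ)/def2-SVP in the gas phase, came out 1.0 kcal/mol too large, which counts as a hit. Setting the two members side by side in the calculation, the barrier in electronic energy above the reactant at its lowest located minimum at ωB97M-V/def2-TZVP//B3LYP-D3(BJ)/def2-SVP in the gas phase of the phenyl member lies 2.0 kcal/mol below that of the methoxymethyl member.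

Now we look inside each transition state. By bond order is meant the Wiberg bond order in the IAO basis, at B3LYP-D3(BJ)/def2-SVP. We begin at C5, where the group sits, with H5-C5, and then take H5-O6 on the far side of that hydrogen. The two members are about the same in the mean share of their change in bond order that the three forming and breaking bonds have made, the share of its change in bond order that H5-O6 has made, the share of its change in bond order that H5-C5 has made and the synchronicity, all at the transition state.

We move around the ring to C8-O3. C8-O3 has covered 56% of the way to its product bond order at the transition state of the phenyl member, and C8-O3 has covered 61% of the way to its product bond order at the transition state of the methoxymethyl member. Staying with the phenyl member for a moment, C8-O3 and H5-C5 are about equally far along at the transition state of the phenyl member. As for the place of the saddle point along the path, the transition state is central in both members.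

Where does the step end? Each member gives its alkene and `O=CO`, and the reaction energy in electronic energy between the separate, relaxed molecules of the two sides at ωB97M-V/def2-TZVP//B3LYP-D3(BJ)/def2-SVP in the gas phase for the phenyl member, 14.8 kcal/mol, is lower than that for the methoxymethyl member, 16.3 kcal/mol.

We close by setting the two barriers side by side once again: the barrier in electronic energy above the reactant at its lowest located minimum at B3LYP-D3(BJ)/def2-SVP in the gas phase for the methoxymethyl member, 50.4 kcal/mol, is higher than that for the phenyl member, 47.1 kcal/mol.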